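`C[c:4]1[n:8][n:2](-c2cccc(Cl)c2)[c:7](=O)[o:9]1>>C[C:4]#[N+:8][N-:2]c1cccc(Cl)c1.O=[C:7]=[O:9]`

`C[Si](C)(C)C[n:2]1[n:8][c:4](C)[o:9][c:7]1=O>>C[Si](C)(C)C[N-:2][N+:8]#[C:4]C.O=[C:7]=[O:9]`

The two reactions drawn here belong to one class: read from left to right, each is a loss of carbon dioxide from a 1,3,4-oxadiazol-2(3H)-one to a nitrile imine.

The two structures differ in one group, the one on N2. In the 3-chlorophenyl member, N2 bears a benzene ring through one ring carbon, and that ring carries a chlorine atom at the meta position. In the (trimethylsilyl)methyl member, N2 bears a methylene carbon, and this carbon is bonded to a silicon atom with three methyl groups. The rest of the two reactants is identical: a ring of five atoms, running N2, N8, C4, O9, C7 and back to N2. C4 bears a methyl group, and C7 bears a carbonyl oxygen outside the ring. In each reaction two ring bonds break, C4-O9 and N2-C7, and the ring opens into two molecules. The changed group therefore sits directly on an atom that loses a bond, and it stays on N2 in the product. That product is the nitrile imine, with the methyl group on C4, a triple bond drawn between C4 and N8, a positive charge on N8 and a negative charge on N2. The second product is carbon dioxide, which holds C7, O9 and the former carbonyl oxygen, with C7-O9 drawn as a double bond.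

The barriers are given in electronic energy, in the gas phase; no lower barrier is named where the two lie within 1.0 kcal/mol; either member's barrier starts from the reactant at its lowest located minimum; both levels use one set of geometries, optimised at B3LYP-D3(BJ)/def2-SVP.

For the 3-chlorophenyl member the barrier at B3LYP-D3(BJ)/def2-SVP is 53.8 kcal/mol, for the (trimethylsilyl)methyl member it is 55.0 kcal/mol; the 3-chlorophenyl member's is the lower by 1.2 kcal/mol.

At B3LYP-D3(BJ)/def2-TZVP one finds a barrier of 51.3 kcal/mol for the 3-chlorophenyl member and of 52.5 kcal/mol for the (trimethylsilyl)methyl member; between the two lies a gap of 1.2 kcal/mol, the 3-chlorophenyl member being the lower.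

Set against B3LYP-D3(BJ)/def2-SVP, B3LYP-D3(BJ)/def2-TZVP moves the 3-chlorophenyl member's barrier by -2.5 kcal/mol and the (trimethylsilyl)methyl member's by -2.5 kcal/mol; the gap, the (trimethylsilyl)methyl member's barrier less the 3-chlorophenyl member's, stays at +1.2 kcal/mol: unchanged to the tenth.

Across 86 counted pairs of 41 reactions in this class, the median size of a barrier's move is 2.5 kcal/mol, that of a gap's move 0.1 kcal/mol; 0.4 kcal/mol or less is the move of eight gaps in ten; where the gap is called at B3LYP-D3(BJ)/def2-SVP, in 29 pairs, the order holds at B3LYP-D3(BJ)/def2-TZVP in 26, turns in none and is too close to call in 3; the count takes in this pair too.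

If a further pair of this class is in question, take the gap at B3LYP-D3(BJ)/def2-SVP as the estimate of the gap at B3LYP-D3(BJ)/def2-TZVP, usually to within 0.4 kcal/mol; a barrier by itself moves by 2.5 kcal/mol in the median, at least twice as far as a gap (0.1 kcal/mol); these numbers are on the change of level alone, not on how true either level is.

This pair's gap moves by 0.0 kcal/mol, within the allowance of 0.4 kcal/mol; the pair's order holds: the 3-chlorophenyl member has the lower barrier at B3LYP-D3(BJ)/def2-SVP and at B3LYP-D3(BJ)/def2-TZVP.

How often such an estimate holds was counted on some computed cases of the class; for further cases it may hold less often.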